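`N#CC[CH2:1][C:9][Cl:5]`

Chlorine sits directly on the reacting carbon C9, and a cyanomethyl group sits next to it on C1, in the reaction as drawn: `N#CC[CH2:1][C:9][Cl:5]>>N#CC/[CH:1]=[CH:9]/[Cl:5]`. As drawn, from left to right, this step is a 1,2-shift of hydrogen in a singlet carbene.

The reactant is an open chain of four carbons, with the cyano group at one end and C9 at the other. C9 is the carbene centre: it is bonded to two atoms, C1 and Cl5, and carries no hydrogen. C1 is a methylene carbon that bears H1, a second hydrogen without a label, and the cyanomethyl group. The cyano group is attached to neither reacting atom, since one methylene carbon lies between its carbon and C1. Neither side of the arrow contains a ring.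

Three atoms take part in the change of connectivity: H1, C1 and C9. H1-C1 breaks and H1-C9 forms, which passes the hydrogen from C1 to the neighbouring carbon. C1-C9 rises to a double bond. The four carbons of the chain stay joined in the same sequence, and the cyano group is drawn alike on both sides. Cl5 stands on C9 on both sides of the arrow.

The new features of the product are the double bond between C1 and C9 and the bond from C9 to H1. C1 now bears one hydrogen and the cyanomethyl group, C9 bears the former H1 and Cl5, and the cyanomethyl group and Cl5 are drawn trans across the double bond.

Both barriers are electronic energies in the gas phase, counted from the reactant at its lowest located minimum, on geometries from B3LYP-D3(BJ)/def2-SVP. This step's barrier is 12.6 kcal/mol at B3LYP-D3(BJ)/def2-SVP and 11.3 kcal/mol at ωB97M-V/def2-TZVP: it moves by -1.3 kcal/mol. That move has a median of +0.8 kcal/mol in its class (117 steps computed alike) and runs from -0.7 kcal/mol to +2.2 kcal/mol in eight of ten: this step lies under the lower end of that span. In eight of ten or more of these steps the class's median, added to the barrier at B3LYP-D3(BJ)/def2-SVP, gave the barrier at ωB97M-V/def2-TZVP to within 1.5 kcal/mol: on a next step of the class computed alike allow for that much. For this step the sum did not come within the allowance: 13.4 kcal/mol, 2.1 kcal/mol from its barrier at ωB97M-V/def2-TZVP; without the median added the miss is 1.3 kcal/mol; this step is one of the 117 steps counted.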